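I write the step down as drawn: `COC[NH2+:7][BH3-:4].FC[CH:8]=[O:5]>>COC[NH:7][BH2:4].FC[CH2:8][OH:5]`. The forecaster thought the substituents should help. It reasoned that the fluoromethyl group would pull density from C8. C8 should then take up hydride more readily. The methoxymethyl group on N7 would draw density from nitrogen, and H7 should leave toward O5 more easily. The forecaster argued that a plain borane would give up its hydride readily. Both effects should trim the barrier of an unsubstituted pair, and the forecaster inferred a barrier from that trim.

I pause on what the drawing itself holds. H4 is on B4 and H7 is on N7. The carbonyl group is C8 and O5, and the carbon next to C8 bears the fluorine. H7-O5 forms, H4-C8 forms, H7-N7 breaks and B4-H4 breaks. C8-O5 drops to a single bond. B4 and N7 stay joined. As drawn, from left to right, this step is a transfer of two hydrogens from an amine borane to a carbonyl group. Partner A is `[BH3-:4][NH2+:7]COC`, which bears H4, B4, H7 and N7, and partner B is `[O:5]=[CH:8]CF`, which bears O5 and C8.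

For the transition state the forecaster expected hydride motion to run in front and proton motion to trail. H7 should be moderately stretched from N7 and still distant from O5. The forecaster reasoned that the oxygen would become basic only as the hydride arrived. It judged the transition state central overall.

Now the calculation. Unless the sentence names something else, read every energy as electronic energy at M06-2X/def2-TZVP on geometries from B3LYP-D3(BJ)/def2-SVP in the gas phase and every barrier as measured from the complex of the two partners. The path has a single stage. I look at the frontier orbitals of the two partners. The calculation places the HOMO of partner A at -7.2 eV at B3LYP-D3(BJ)/def2-SVP and the LUMO of partner B at -1.3 eV at B3LYP-D3(BJ)/def2-SVP. The gap from the HOMO of partner B to the LUMO of partner A at B3LYP-D3(BJ)/def2-SVP, 8.1 eV, is larger than the gap from the HOMO of partner A to the LUMO of partner B at B3LYP-D3(BJ)/def2-SVP, 5.9 eV.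

How high is the climb? Keeping the structures of the saddle point and of the minima on both sides as B3LYP-D3(BJ)/def2-SVP gave them, the barrier in electronic energy above the complex of the two partners in the gas phase is 8.1 kcal/mol at B3LYP-D3(BJ)/def2-SVP, 11.4 kcal/mol at B3LYP/6-31G(d), 10.0 kcal/mol at B3LYP-D3(BJ)/6-31G(d), 5.7 kcal/mol at PBE0-D3(BJ)/def2-TZVP and 8.6 kcal/mol at M06-2X/def2-TZVP. The blind forecast of 18.0 kcal/mol for the barrier in electronic energy above the complex of the two partners at M06-2X/def2-TZVP//B3LYP-D3(BJ)/def2-SVP in the gas phase was 9.4 kcal/mol too high. The step closes with a -25.2 kcal/mol reaction energy at M06-2X/def2-TZVP//B3LYP-D3(BJ)/def2-SVP in the gas phase, in electronic energy, between the minima at the two ends of the path.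

I go to the geometry, one hydrogen at a time. H7 begins on nitrogen, with H7-N7 measuring 1.03 Å at the reactant end of the path. The saddle point then has H7-N7 measuring 1.12 Å at the transition state. The forecast of 1.10 Å for H7-N7 was 0.02 Å too short, which counts as a hit. I stay with H7 and look toward oxygen. The path ends with H7-O5 measuring 0.97 Å at the product end of the path. The saddle point has H7-O5 measuring 1.41 Å at the transition state. The forecast of 1.55 Å for H7-O5 was 0.14 Å too long.

H4 comes next. On boron I find B4-H4 measuring 1.23 Å at the reactant end of the path, and then B4-H4 measuring 1.35 Å at the transition state. The same point has H4-C8 measuring 1.44 Å, on the way to H4-C8 measuring 1.11 Å at the product end of the path.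

Lengths are one measure. Bond orders and charges are the other, and I fix their meaning now. The bond orders are of Wiberg's kind, in the IAO basis and the charges are IAO charges, at B3LYP-D3(BJ)/def2-SVP. The saddle point carries a C8-O5 bond order of 1.43 at the transition state and a B4-N7 bond order of 0.89. I check boron as well. It starts as B4 with a charge of -0.36 e at the reactant end of the path, and then comes B4 with a charge of -0.20 e at the transition state. Between the partners, partner A has given up 0.26 e of charge at the transition state, and partner B has taken up 0.26 e of charge at the transition state.

How far has each bond come? H7-O5 has made 24% of its change in bond order at the transition state, and H7-N7 has made 24% of its change in bond order. Along the path H7-O5 and H7-N7 change together. H4-C8 has made 40% of its change in bond order at the transition state, and B4-H4 has made 42% of its change in bond order. The saddle point has a synchronicity of 0.83 at the transition state. On average the four forming and breaking bonds stand at 32% of their change in bond order at the transition state. Where does that put the saddle point on the path? The blind forecast that the transition state would be central does not hold: the transition state is early.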